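`CC(C)(C)[C@@:5]1(C(F)(F)F)[CH2:2][C:7](=O)[O:8]1`

Notes to self, groups as drawn: C5 carries a tert-butyl group and a trifluoromethyl group, C2 is a ring methylene, and C7 is a carbonyl carbon, all in `CC(C)(C)[C@@:5]1(C(F)(F)F)[CH2:2][C:7](=O)[O:8]1>>CC(C)(C)[C:5](C(F)(F)F)=[CH2:2].O=[C:7]=[O:8]`.

As drawn, from left to right, this step is a loss of carbon dioxide from a beta-lactone ([2+2] cycloreversion to an alkene).

The reactant, `CC(C)(C)[C@@:5]1(C(F)(F)F)[CH2:2][C:7](=O)[O:8]1`, has a four-membered ring of three carbons and one oxygen. Inside it, C5 is bonded to C2 and O8, and C7 is bonded to C2 and O8 as well. C5 has four different substituents and is drawn with a defined configuration. Two ring bonds go: C2-C7 breaks, and C5-O8 breaks. No pair of atoms that was apart in the reactant is bonded on the product side. What the product side has instead is two double bonds on existing links: C2-C5 rises to a double bond, and O8-C7 rises to a double bond. The first product, `[CH2:2]=[C:5](C(C)(C)C)C(F)(F)F`, is an alkene with a methylene end at C2, and its other alkene carbon, C5, keeps the tert-butyl and trifluoromethyl groups and is no longer a stereocentre. The second product, `O=[C:7]=[O:8]`, is carbon dioxide, with C7 double-bonded to O8 and to the former carbonyl oxygen.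

Each reaction energy is taken between the separate, relaxed molecules of the two sides; only the level of the energy changes: the geometries are those of B3LYP-D3(BJ)/def2-SVP; the comparison is of electronic energies in the gas phase. From M06-2X/def2-TZVP to ωB97M-V/def2-TZVP this step's reaction energy goes from -10.0 kcal/mol to -8.2 kcal/mol: the reaction energy shifts by +1.8 kcal/mol. Over 172 counted steps of this class, shifts run from +1.2 kcal/mol to +2.3 kcal/mol in eight cases of ten, with a median of +1.9 kcal/mol; this step is among those counted and lies inside that span. On a further step of the class, the estimate of the reaction energy at ωB97M-V/def2-TZVP is the value at M06-2X/def2-TZVP plus 1.9 kcal/mol, allowing 0.7 kcal/mol, that span's farthest reach from its median; the margin is on the shift between the two levels alone, not on how accurate either level is. On this step: -10.0 kcal/mol plus 1.9 kcal/mol gives -8.1 kcal/mol; the calculation at ωB97M-V/def2-TZVP has -8.2 kcal/mol; 0.1 kcal/mol apart, inside the margin.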